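Let us begin with what stands on the board, `N#Cc1ccc([CH2:3]/[CH:1]=[CH:4]\[CH:7]=[CH2:2])cc1>>N#Cc1ccc(/[CH:3]=[CH:1]\[CH:4]=[CH:7]/[CH3:2])cc1`. C3 is a methylene carbon that carries the aryl ring, and that ring has a cyano group at the position opposite C3. On its other side C3 is bonded to C1, and from there the chain runs through C4 and C7 to the terminal methylene carbon C2. C1-C4 is drawn as a double bond with its two chain substituents on the same side, and C7-C2 is the terminal double bond.

What has to happen to reach `[CH3:2]/[CH:7]=[CH:4]\[CH:1]=[CH:3]/c1ccc(C#N)cc1`? H3 leaves C3 and arrives at C2, at the other end of the five-carbon chain. H3-C3 breaks. H3-C2 forms. C3-C1 rises to a double bond and C4-C7 rises to a double bond. C1-C4 drops to a single bond and C7-C2 drops to a single bond. C2 ends as a methyl group, and the diene unit now stands directly on the aryl ring.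

We located the saddle point for this hydrogen shift, and the minima on both sides of it, at B3LYP-D3(BJ)/def2-SVP. Every other level we look at is a single point on those geometries. Two questions are open. How high is the barrier? And how does its value differ when another level evaluates the same stationary points?

Before any energy goes on the board, our convention: energies are given in electronic energy at B3LYP-D3(BJ)/def2-SVP in the gas phase, unless something else is named, and a barrier is counted from the reactant at its lowest located minimum.

We take the shifts one level at a time, in the order in which the names of the levels stand on the board. To start, going from B3LYP-D3(BJ)/def2-SVP to B3LYP-D3(BJ)/def2-TZVP//B3LYP-D3(BJ)/def2-SVP, in electronic energy in the gas phase, raises the barrier, counted from the reactant at its lowest located minimum, by 1.8 kcal/mol. Two levels follow that share their name up to the basis set. In the calculation, going from B3LYP-D3(BJ)/def2-SVP to PBE0-D3(BJ)/def2-SVP//B3LYP-D3(BJ)/def2-SVP, in electronic energy in the gas phase, lowers the barrier, counted from the reactant at its lowest located minimum, by 1.9 kcal/mol. For its partner, going from B3LYP-D3(BJ)/def2-SVP to PBE0-D3(BJ)/def2-TZVP//B3LYP-D3(BJ)/def2-SVP, in electronic energy in the gas phase, moves the barrier, counted from the reactant at its lowest located minimum, by 0.7 kcal/mol, which counts as about the same. One level remains, and going from B3LYP-D3(BJ)/def2-SVP to ωB97X-D/def2-SVP//B3LYP-D3(BJ)/def2-SVP, in electronic energy in the gas phase, raises the barrier, counted from the reactant at its lowest located minimum, by 2.4 kcal/mol.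

Now the barriers themselves, in that order of levels: on the geometries optimised at B3LYP-D3(BJ)/def2-SVP, the saddle point's and those of the minima on both sides, the barrier in electronic energy above the reactant at its lowest located minimum in the gas phase comes to 33.1 kcal/mol at B3LYP-D3(BJ)/def2-SVP, 34.8 kcal/mol at B3LYP-D3(BJ)/def2-TZVP, 31.2 kcal/mol at PBE0-D3(BJ)/def2-SVP, 32.4 kcal/mol at PBE0-D3(BJ)/def2-TZVP and 35.5 kcal/mol at ωB97X-D/def2-SVP.

What do the reaction energies look like across the same list? At the geometry's own level we obtain a -4.7 kcal/mol reaction energy in electronic energy between the separate, relaxed molecules of the two sides at B3LYP-D3(BJ)/def2-SVP in the gas phase. The calculation then yields a -4.2 kcal/mol reaction energy in electronic energy between the separate, relaxed molecules of the two sides at B3LYP-D3(BJ)/def2-TZVP//B3LYP-D3(BJ)/def2-SVP in the gas phase. Next on the board comes a -4.7 kcal/mol reaction energy in electronic energy between the separate, relaxed molecules of the two sides at PBE0-D3(BJ)/def2-SVP//B3LYP-D3(BJ)/def2-SVP in the gas phase. Beside it we note a -4.2 kcal/mol reaction energy in electronic energy between the separate, relaxed molecules of the two sides at PBE0-D3(BJ)/def2-TZVP//B3LYP-D3(BJ)/def2-SVP in the gas phase. For the remaining level we write down a -3.3 kcal/mol reaction energy in electronic energy between the separate, relaxed molecules of the two sides at ωB97X-D/def2-SVP//B3LYP-D3(BJ)/def2-SVP in the gas phase.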